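How does this alpha-oxoketene take up the aldehyde, and how high is the barrier on the way?

Let us take it slowly, and start with the drawing: `COC(OC)[C:5](=[O:7])[CH:3]=[C:6]=[O:8].C[CH:4]=[O:9]>>COC(OC)[C:5]1=[CH:3][C:6](=[O:8])[O:9][C@@H:4](C)[O:7]1`. As drawn, from left to right, this step is a [4+2] cycloaddition of an alpha-oxoketene with a carbonyl compound to a 1,3-dioxin-4-one.

Now read the groups, atom by atom. C5 is a ketone carbon: it holds O7 by a double bond, and it is also bonded to a carbon bearing two methoxy groups and a hydrogen. C3 stands next to C5 and bears one hydrogen. C3 is joined to C6 by a double bond, and C6 holds O8 by a second double bond; C3, C6 and O8 are the ketene unit. In the smaller molecule, C4 carries a methyl group and a hydrogen, and it holds O9 by a double bond.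

Compare the two sides of the arrow. Two bonds form: O7-C4 forms, and C6-O9 forms as well. Within the larger molecule, C5-C3 rises to a double bond, O7-C5 drops to a single bond, and C3-C6 drops to a single bond. In the smaller molecule, C4-O9 drops to a single bond. In the product C4 carries O7, O9, the methyl group and a hydrogen, and C6 carries O8, O9 and C3. The methoxy groups and the methyl group stay as they are on both sides of the arrow. The product as drawn holds a six-membered ring.

The rest we have to take from the calculation, and two conventions come with it. In what follows, energies are given in electronic energy at B3LYP-D3(BJ)/def2-SVP in the gas phase, unless something else is named, and a barrier is counted from the complex of the two partners. Also, by bond order is meant the Wiberg bond order in the IAO basis, by charge the IAO charge. The path has a single stage.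

Where does the transition state lie? The transition state comes at 39% of the stretch of the path in which the bonds change. As for the bonds themselves, judged by how far the bond changes have come at the transition state, 20% on average (under 40% early, over 60% late), the transition state is early; the per cent of the stretch says where it lies on the way, which is another measure.

How high is the barrier at that point? The calculation finds a barrier in electronic energy above the complex of the two partners at B3LYP-D3(BJ)/def2-SVP in the gas phase that comes to 5.9 kcal/mol. Next to it, the calculation also offers a barrier in electronic energy above the complex of the two partners at ωB97M-V/def2-TZVP//B3LYP-D3(BJ)/def2-SVP in the gas phase that comes to 9.7 kcal/mol.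

Now keep your eye on O7-C4 and C6-O9, the two new bonds. 51% into the stretch of the path in which the bonds change, the electronic energy at B3LYP-D3(BJ)/def2-SVP in the gas phase stands at 5.4 kcal/mol above the complex of the two partners; O7-C4 is 2.09 Å long (bond order 0.25), C6-O9 is 1.89 Å long (0.36).

Stay with O7, C4, C6 and O9 and read them once again. 97% into that stretch the energy stands at -17.7 kcal/mol; O7-C4 is 1.52 Å long (bond order 0.84), C6-O9 is 1.42 Å long (0.92).

At 97% of that stretch the path is not yet at its end: the energy there lies 5.8 kcal/mol above the minimum at the product end of the path. For the step, the calculation reports a reaction energy of -23.5 kcal/mol in electronic energy between the minima at the two ends of the path at B3LYP-D3(BJ)/def2-SVP in the gas phase.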